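A: The step as drawn is `O=C(O)C[C@@H](C(=O)N[C@@H](CO)C(=O)OC)NC(c1ccc(cc1)-[c:11]1[n:8][n:2][c:10](C)[n:4][n:1]1)=O.O(C)[CH:6]=[CH2:9]>>[N:2]1=[N:8][C@:11]2(c3ccc(C(N[C@@H](CC(O)=O)C(=O)N[C@@H](CO)C(=O)OC)=O)cc3)[CH2:9][C@@H:6](OC)[C@:10]1([N:4]=[N:1]2)C`. Ring carbon C11 bears the aryl group and sits between N8 and N1. Ring carbon C10 bears a methyl group and sits between N2 and N4. In the ether, C6 bears the methoxy group and C9 is a methylene end.

B: Which bonds have to form?

A: C11-C9 forms and C10-C6 forms. In the product C9-C6 is a single bond, and N8-N2 and N4-N1 are drawn as double bonds.

This is a cycloaddition of an alkene to a tetrazine, as far as the bicycle that still holds nitrogen.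

B: What would one expect from the structures?

A: The forecaster saw the structures, the bonds that change, the method and what was asked, and no number. The forecaster reasoned that the ether oxygen would place the nucleophilic character on C9. It expected C9 to run ahead in bonding to C11, and it thought the aryl ring could help carry developing charge there.

B: And the other end?

A: The forecaster reasoned that C6 would develop partial cationic character stabilised by oxygen. It thought the methyl group on C10 would be mildly donating. It expected C10-C6 to be much longer than C11-C9 at the saddle.

B: And the barrier?

A: The forecaster argued that the tetrazine ring would have to pucker into a boat and that the vinyl ether would be only moderately reactive. It reasoned that the four ring nitrogens should make a strong acceptor.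

B: What does the saddle point look like?

A: The computed structure has lengths of 2.00 Å for C11-C9 and 2.19 Å for C10-C6 at the transition state.

B: Take C11-C9.

A: The guess of 2.05 Å for C11-C9 is 0.05 Å longer than the calculated value.

B: And the other new bond?

A: The forecast of 2.45 Å for C10-C6 is 0.26 Å longer than the calculated value. In the product the calculation finds C11-C9 at 1.55 Å at the product end and a C10-C6 distance of 1.56 Å at the path's product end.

B: How far have the bonds changed at the transition state?

A: The charges and the Wiberg bond orders were computed with GFN2-xTB. The two new bonds show C11-C9 with a bond order of 0.41 at the saddle point and C10-C6 with a bond order of 0.26. The ether's double bond shows C9-C6 with a bond order of 1.43. The nitrogen pairs give N8-N2 with a bond order of 1.56 and N4-N1 with a bond order of 1.54. The ring bonds at C11 give C11-N8 with a bond order of 1.17 and C11-N1 with a bond order of 1.19.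

B: What is the barrier?

A: OrbMol v2 (a neural network potential) yielded the geometries and energies. The potential was trained to match ωB97M-V/def2-TZVPD. Energies and geometries both include a correction from a small network taught on like steps at the potential's target DFT level. Gas-phase electronic energy is meant, measured from the separated molecules. The calculation arrives at an activation barrier of 16.0 kcal/mol. The blind forecast of 12.0 kcal/mol for the barrier lies 4.0 kcal/mol under the calculated value. The path started from a single starting conformer.

B: And the product side?

A: The step comes out with an energy of reaction of -16.5 kcal/mol between the separate, relaxed molecules of the two sides.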